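Start with what sits where on these two molecules. Take `O=c1[cH:5][cH:7][cH:2][cH:1]o1`, a ring of six atoms. C1 is bonded to the ring oxygen, and C5 is bonded to the carbonyl carbon. Between them run C2 and C7. Now take `CO/[CH:8]=[CH:3]/C#N`. C8 carries the methoxy group, C3 carries the cyano group, and a double bond joins the two. Put the molecules side by side and you have the step as drawn: `O=c1o[cH:1][cH:2][cH:7][cH:5]1.CO/[CH:8]=[CH:3]/C#N>>CO[C@@H:8]1[C@@H:1]2OC(=O)[C@@H:5]([CH:7]=[CH:2]2)[C@H:3]1C#N`.

As drawn, from left to right, this step is a Diels-Alder reaction of a 2-pyrone with an alkene.

What must change? Two bonds form, C5-C3 and C1-C8. C3-C8 drops to a single bond, C7-C2 rises to a double bond, and C2-C1 and C5-C7 drop to single bonds.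

What would a forecaster make of this with only the structures in hand? The forecaster reasoned that the two new bonds would close at once with no intermediate, so the path should run in one stage. The forecaster judged the pyrone ring to be electron-poor. It reasoned that a partner with a donor on one end and an acceptor on the other would be a poor match for that ring, and that the barrier should carry the price of the mismatch. The forecaster expected C5-C3 to change before C1-C8, since the methoxy group on C8 should stand in the way of its bond. The forecaster concluded that the transition state would be neither early nor late.

Now let us walk the path from the reactant end. Here the level is B3LYP-D3(BJ)/def2-SVP in the gas phase, energies are told in electronic energy and a barrier is measured from the complex of the two partners, save where something else is named. Charges are IAO charges and bond orders are Wiberg bond orders in the IAO basis.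

Put your finger on C5-C3 and C1-C8: once 27% of the stretch of the path in which the bonds change lies behind, the electronic energy at B3LYP-D3(BJ)/def2-SVP in the gas phase has come to 26.0 kcal/mol above the complex of the two partners; C5-C3 measures 2.40 Å (bond order 0.15), C1-C8 measures 2.30 Å (0.18).

Where does the transition state lie? The transition state lies at 50% of the stretch of the path in which the bonds change.

How high is this saddle point? The calculation gives a barrier that comes to 35.0 kcal/mol above the complex of the two partners, in electronic energy at ωB97M-V/def2-TZVP//B3LYP-D3(BJ)/def2-SVP in the gas phase. The path itself shows a barrier that comes to 33.5 kcal/mol above the complex of the two partners, in electronic energy at B3LYP-D3(BJ)/def2-SVP in the gas phase. The blind forecast of 22.0 kcal/mol for the barrier in electronic energy above the complex of the two partners at B3LYP-D3(BJ)/def2-SVP in the gas phase came out 11.5 kcal/mol too low.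

As for its place on the way, the blind forecast that the transition state would be central holds: the two forming bonds have made 46% of their change in bond order at the transition state, on average: by that measure (under 40% early, over 60% late) it is central; where it lies on the way, in per cent of the stretch, is another measure.

Do the two bonds change together or one after the other? The blind forecast that C5-C3 would change before C1-C8 along the path is one that the numbers lean against: they put C1-C8 ahead, though not by enough on every measure for a firm call.

The forecast that the path would run in one stage holds: the path has a single stage.

Turn now to C5-C3 and C1-C8 once more: once 96% of the stretch of the path in which the bonds change lies behind, the electronic energy at B3LYP-D3(BJ)/def2-SVP in the gas phase has come to 8.3 kcal/mol above the complex of the two partners; C5-C3 measures 1.77 Å (bond order 0.84), C1-C8 measures 1.61 Å (0.91).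

The path goes on beyond the point at 96% of that stretch: the energy there is still 11.0 kcal/mol above the minimum at the product end of the path. The step has a reaction energy that comes to -2.7 kcal/mol between the minima at the two ends of the path, in electronic energy at B3LYP-D3(BJ)/def2-SVP in the gas phase. With the geometries unchanged, a better level, ωB97M-V/def2-TZVP, gives this step a reaction energy of -11.0 kcal/mol.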